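Let us read the bonds off the board, from `CC(=O)[C:9]#[N+:6][O-:2].FC(F)(F)[N:3]=[CH2:8]>>CC(=O)[C:9]1=[N:6][O:2][CH2:8][N:3]1C(F)(F)F`: C9-N3 and O2-C8 have to form. C9-N6 is drawn triple on the left and double on the right. N3-C8 drops to a single bond. N6-O2 is drawn single on both sides, and we leave that bond for the calculation to speak about. The step drawn here, read from left to right, is a 1,3-dipolar cycloaddition of a nitrile oxide to an imine. Partner A is `CC(=O)[C:9]#[N+:6][O-:2]`, which bears O2, N6 and C9, and partner B is `[CH2:8]=[N:3]C(F)(F)F`, which bears N3 and C8. The acetyl group sits on C9, the trifluoromethyl group sits on N3, and C8 is a methylene end. C9, N6, O2, C8 and N3 close a ring of five atoms in the drawn product.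

That leaves us with plenty to ask. What do the new bonds look like at the saddle point? The optimised structure has 2.08 Å for C9-N3 and 2.18 Å for O2-C8 at the transition state. We set beside these C9-N3 at 1.43 Å at the product end of the path and O2-C8 at 1.43 Å. How far has each new bond come? Here the bond orders are of Wiberg's kind, in the IAO basis and the charges are IAO charges, at B3LYP-D3(BJ)/def2-SVP. The bond order of C9-N3 at the transition state, 0.32, and that of O2-C8, 0.28, are about the same. The two forming bonds have made 30% of their change in bond order on average at the transition state. And what of the bonds already on the board? At the saddle point we find C9-N6 with a bond order of 2.06, N3-C8 with a bond order of 1.62 and N6-O2 with a bond order of 1.41. Where on the path are we? The saddle point is early. The path runs in one stage, with a synchronicity of 0.95 at the transition state.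

Does either partner hand electrons to the other? The saddle point carries a net charge of 0.02 e on partner A at the transition state and a net charge of -0.02 e on partner B at the transition state. Now to the energies, where unless something else is named, barriers are counted from the separated molecules and given in electronic energy, in the gas phase, at PBE0-D3(BJ)/def2-TZVP//B3LYP-D3(BJ)/def2-SVP. What does it cost to bend each partner into shape? The electronic distortion energy of partner A at B3LYP-D3(BJ)/def2-SVP in the gas phase, 20.9 kcal/mol, is larger than that of partner B, 3.5 kcal/mol. Set against that bill is the attraction between the bent partners: the 20.9 kcal/mol of electronic energy to distort partner A, the 3.5 kcal/mol of electronic energy to distort partner B and the electronic interaction energy of -18.9 kcal/mol between them add up to the barrier of 5.5 kcal/mol in electronic energy above the separated molecules at B3LYP-D3(BJ)/def2-SVP in the gas phase. How high is the climb with the larger basis set? The calculation arrives at a barrier that comes to 9.2 kcal/mol above the separated molecules, in electronic energy at PBE0-D3(BJ)/def2-TZVP//B3LYP-D3(BJ)/def2-SVP in the gas phase. And where does the step end? It closes with a -41.2 kcal/mol reaction energy between the separate, relaxed molecules of the two sides, in electronic energy at PBE0-D3(BJ)/def2-TZVP//B3LYP-D3(BJ)/def2-SVP in the gas phase.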